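I start from the drawing, `Br[C:1]([CH:7]=[CH2:4])=[CH2:5].CSC1=CC(=O)[CH:9]=[CH:6]C1=O>>CSC1=CC(=O)[C@H:9]2[CH2:5][C:1](Br)=[CH:7][CH2:4][C@H:6]2C1=O`, and from the bonds it demands: C4-C6 forms and C5-C9 forms. As drawn, from left to right, this step is a Diels-Alder reaction. As drawn, nothing breaks outright. C4-C7 drops to a single bond. C1-C5 drops to a single bond. C6-C9 drops to a single bond. C7-C1 rises to a double bond. So a new ring closes through C4, C6, C9, C5, C1 and C7, and the bromine stays on C1. I count six atoms in that ring. In the calculation the shape of the transition state is exo. That settles the structures, and I move on to the energy.

How high is this barrier? Counted from where? Does the number move when I change the method or the surroundings? I fix my convention: unless something else is named, barriers are counted from the separated molecules and given in electronic energy, in the gas phase, at ωB97M-V/def2-TZVP//B3LYP-D3(BJ)/def2-SVP. The climb from the two separated molecules comes out as a 15.8 kcal/mol barrier at ωB97M-V/def2-TZVP//B3LYP-D3(BJ)/def2-SVP in the gas phase, in electronic energy, above the separated molecules.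

The two partners also form a complex, and I now take that as my second zero. From there I get a 19.8 kcal/mol barrier at ωB97M-V/def2-TZVP//B3LYP-D3(BJ)/def2-SVP in the gas phase, in electronic energy, above the complex of the two partners.

Next I keep the structures and swap the method. What does each one give? On the geometries optimised at B3LYP-D3(BJ)/def2-SVP, the saddle point's and those of the minima on both sides, the barrier in electronic energy above the separated molecules in the gas phase comes to 9.1 kcal/mol at B3LYP-D3(BJ)/def2-SVP, 12.1 kcal/mol at M06-2X/6-31G(d), 7.2 kcal/mol at PBE0-D3(BJ)/def2-SVP, 16.5 kcal/mol at ωB97X-D/def2-TZVP and 15.8 kcal/mol at ωB97M-V/def2-TZVP. I measure each against the level that made the geometries. In electronic energy in the gas phase, the change from B3LYP-D3(BJ)/def2-SVP to M06-2X/6-31G(d)//B3LYP-D3(BJ)/def2-SVP raises the barrier, counted from the separated molecules, by 3.0 kcal/mol. Next, in electronic energy in the gas phase, the change from B3LYP-D3(BJ)/def2-SVP to PBE0-D3(BJ)/def2-SVP//B3LYP-D3(BJ)/def2-SVP lowers the barrier, counted from the separated molecules, by 1.9 kcal/mol. And in electronic energy in the gas phase, the change from B3LYP-D3(BJ)/def2-SVP to ωB97X-D/def2-TZVP//B3LYP-D3(BJ)/def2-SVP raises the barrier, counted from the separated molecules, by 7.4 kcal/mol.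

Now I put a continuum around the system. Does the barrier move? The barrier, counted from the separated molecules, moves by 0.4 kcal/mol on the way from the gas phase into a conductor-like polarizable continuum model of acetonitrile, at B3LYP-D3(BJ)/def2-SVP, in electronic energy: the two values count as about the same. The second model of that solvent comes next: the barrier, counted from the separated molecules, moves by 0.7 kcal/mol on the way from the gas phase into the SMD (solvation model based on density) continuum model of acetonitrile, at B3LYP-D3(BJ)/def2-SVP, in electronic energy: the two values count as about the same. I change the solvent. The barrier, counted from the separated molecules, moves by 0.2 kcal/mol on the way from the gas phase into a conductor-like polarizable continuum model of toluene, at B3LYP-D3(BJ)/def2-SVP, in electronic energy: the two values count as about the same. With its second model, the barrier, counted from the separated molecules, moves by 0.2 kcal/mol on the way from the gas phase into the SMD (solvation model based on density) continuum model of toluene, at B3LYP-D3(BJ)/def2-SVP, in electronic energy: the two values count as about the same.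

Where does the step lead? The step has a reaction energy of -42.0 kcal/mol at ωB97M-V/def2-TZVP//B3LYP-D3(BJ)/def2-SVP in the gas phase, in electronic energy, between the minima at the two ends of the path. I also note a reaction energy of -38.6 kcal/mol at B3LYP-D3(BJ)/def2-SVP in the gas phase, in electronic energy, between the minima at the two ends of the path.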